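The groups can be read straight off the drawing: `C/[C:8](c1ccc([N+](=O)[O-])cc1)=[S+:1]\[O-:5].CC(=O)[C:9]#[CH:7]>>CC(=O)[C:9]1=[CH:7][O:5][S:1][C@@:8]1(C)c1ccc([N+](=O)[O-])cc1`. C8 carries a methyl group and a phenyl ring with a nitro group on it, and a double bond joins it to S1. S1 bears the positive formal charge and O5, bonded to S1, the negative one. In the other molecule the triple bond C9-C7 has an acetyl group on C9 and a hydrogen atom on C7.

The step drawn here, read from left to right, is a 1,3-dipolar cycloaddition of a sulfine (a thiocarbonyl oxide) to an alkyne.

What must change? C8 has to bond to C9, the carbon with the acetyl group, and O5 to C7, the carbon with the hydrogen atom. So C8-C9 forms and O5-C7 forms, C8-S1 drops to a single bond, and C9-C7, triple on the left, stands as a double bond on the right. The product holds a five-membered ring of C9, C7, O5, S1 and C8, with the methyl group and the aryl ring both on C8 and the acetyl group on C9.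

At the saddle point the reacting atoms form a ring of five atoms. That saddle point and the minima on both sides were optimised at B3LYP-D3(BJ)/def2-SVP, and every other level here is a single point on those geometries. How high is the barrier at the geometry's own level, and what do the other levels make of it? How far does each one stand from the geometry's own level? And what becomes of the reaction energy?

Begin with the barrier. What follows is electronic energy at B3LYP-D3(BJ)/def2-SVP in the gas phase wherever nothing else is named, with each barrier counted from the separated molecules. The calculation arrives at a barrier in electronic energy above the separated molecules at B3LYP-D3(BJ)/def2-SVP in the gas phase that comes to 3.9 kcal/mol. A single point on the same structures returns a barrier in electronic energy above the separated molecules at B3LYP/6-31G(d)//B3LYP-D3(BJ)/def2-SVP in the gas phase that comes to 15.4 kcal/mol. The next single point gives a barrier in electronic energy above the separated molecules at B3LYP-D3(BJ)/6-31G(d)//B3LYP-D3(BJ)/def2-SVP in the gas phase that comes to 4.0 kcal/mol. Another single point yields a barrier in electronic energy above the separated molecules at PBE0-D3(BJ)/def2-SVP//B3LYP-D3(BJ)/def2-SVP in the gas phase that comes to 3.6 kcal/mol. The remaining single point delivers a barrier in electronic energy above the separated molecules at ωB97X-D/def2-TZVP//B3LYP-D3(BJ)/def2-SVP in the gas phase that comes to 18.7 kcal/mol.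

Now the other end of the step, the product against the two reactants. For the reaction as a whole, the geometry's own level delivers a -65.6 kcal/mol reaction energy in electronic energy between the separate, relaxed molecules of the two sides at B3LYP-D3(BJ)/def2-SVP in the gas phase. The single points, in the same order, deliver a -54.0 kcal/mol reaction energy in electronic energy between the separate, relaxed molecules of the two sides at B3LYP/6-31G(d)//B3LYP-D3(BJ)/def2-SVP in the gas phase, then a -63.9 kcal/mol reaction energy in electronic energy between the separate, relaxed molecules of the two sides at B3LYP-D3(BJ)/6-31G(d)//B3LYP-D3(BJ)/def2-SVP in the gas phase. The remaining two deliver a -72.8 kcal/mol reaction energy in electronic energy between the separate, relaxed molecules of the two sides at PBE0-D3(BJ)/def2-SVP//B3LYP-D3(BJ)/def2-SVP in the gas phase and a -52.2 kcal/mol reaction energy in electronic energy between the separate, relaxed molecules of the two sides at ωB97X-D/def2-TZVP//B3LYP-D3(BJ)/def2-SVP in the gas phase.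

How far does each single point stand from the barrier at the geometry's own level? Taken in the same order, set against B3LYP-D3(BJ)/def2-SVP, B3LYP/6-31G(d)//B3LYP-D3(BJ)/def2-SVP raises the barrier, counted from the separated molecules, by 11.5 kcal/mol, both in electronic energy in the gas phase. Turning to the next single point, set against B3LYP-D3(BJ)/def2-SVP, B3LYP-D3(BJ)/6-31G(d)//B3LYP-D3(BJ)/def2-SVP moves the barrier, counted from the separated molecules, by 0.1 kcal/mol, which counts as about the same, both in electronic energy in the gas phase. Then, set against B3LYP-D3(BJ)/def2-SVP, PBE0-D3(BJ)/def2-SVP//B3LYP-D3(BJ)/def2-SVP moves the barrier, counted from the separated molecules, by 0.3 kcal/mol, which counts as about the same, both in electronic energy in the gas phase. And for the remaining one, set against B3LYP-D3(BJ)/def2-SVP, ωB97X-D/def2-TZVP//B3LYP-D3(BJ)/def2-SVP raises the barrier, counted from the separated molecules, by 14.8 kcal/mol, both in electronic energy in the gas phase.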